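Let me read the drawing. The reaction is `COC(=O)[C@@H]1[C@@H]([N+](=O)[O-])[C@H:7]2[CH:6]=[CH:3][C@@H:2]1[C:4](=O)[O:1]2>>O=[C:4]=[O:1].COC(=O)[C@@H]1[C@@H]([N+](=O)[O-])[CH:7]=[CH:6][CH:3]=[CH:2]1`. C2 and C7 are the two bridgeheads. C7 carries O1 and is bonded to the carbon bearing the nitro group. C2 carries the carbonyl carbon C4 and is bonded to the carbon bearing the ester group. Those two substituted carbons are bonded to each other, and neither bears a label. C3 and C6 share the ring double bond, with C3 on C2 and C6 on C7. So the six-membered carbon ring runs through C2, C3, C6, C7 and the two substituted carbons. C4 and O1 form a lactone bridge linking C2 to C7 across that ring.

Two bonds break: C2-C4 and C7-O1. I count the atoms on each side. The bicycle loses one carbon and two oxygens, and these leave as carbon dioxide. The ring stays and keeps both of its substituents. In the drawn product C2-C3 rises to a double bond. C6-C7 rises to a double bond as well. C3-C6 drops to a single bond. O1-C4 rises to a double bond in the carbon dioxide.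

As drawn, from left to right, this step is a retro-Diels-Alder loss of carbon dioxide from the bicyclic adduct of a 2-pyrone and an alkene.

I need numbers now, and I fix their terms. Unless something else is named, an energy here is an electronic energy at B3LYP-D3(BJ)/def2-SVP in the gas phase, and a barrier is counted from the minimum at the reactant end of the path. Also, by bond order is meant the Wiberg bond order in the IAO basis.

Now the path, from the reactant end. I look at C2-C4 and C7-O1. 1% into the stretch of the path in which the bonds change, the electronic energy at B3LYP-D3(BJ)/def2-SVP in the gas phase stands at 9.5 kcal/mol above the minimum at the reactant end of the path; C2-C4 is 1.53 Å long (bond order 0.92), C7-O1 is 1.61 Å long (0.82).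

Where does the transition state lie? The transition state comes at 51% of the stretch of the path in which the bonds change.

Do C2-C4 and C7-O1 change together, or one after the other? Along the path C7-O1 changes before C2-C4. C7-O1 is half changed at 38% of the stretch of the path in which the bonds change, and C2-C4 is half changed at 59% of that stretch. The path has a single stage.

How far have the two bonds gone at the transition state? At the transition state the two breaking bonds stand, on average, at 53% of their change in bond order; under 40% counts as early and over 60% as late, so it is central; the per cent of the stretch measures something else, the place on the way. At the transition state, C2-C4 is less advanced than C7-O1.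

I go to C2-C4 and C7-O1 at that same place. 51% into the stretch of the path in which the bonds change, the electronic energy at B3LYP-D3(BJ)/def2-SVP in the gas phase stands at 32.0 kcal/mol above the minimum at the reactant end of the path; C2-C4 is 1.78 Å long (bond order 0.60), C7-O1 is 2.17 Å long (0.28).

At 51% of that stretch the path is not yet at its end: the energy there lies 43.6 kcal/mol above the minimum at the product end of the path. Next comes a reaction energy of -11.6 kcal/mol between the minima at the two ends of the path, in electronic energy at B3LYP-D3(BJ)/def2-SVP in the gas phase.

How high is the barrier? I take a barrier of 32.0 kcal/mol above the minimum at the reactant end of the path, in electronic energy at B3LYP-D3(BJ)/def2-SVP in the gas phase. Beside it stands a barrier of 39.6 kcal/mol above the minimum at the reactant end of the path, in electronic energy at ωB97M-V/def2-TZVP//B3LYP-D3(BJ)/def2-SVP in the gas phase.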